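The groups on and beside the reacting atoms can be read from the structures as drawn: `N#C[C:9]#[N+:5][O-:7].O=C1C=CC(=O)[CH:2]=[C:4]1Cl>>N#C[C:9]1=[N:5][O:7][C@@H:2]2C(=O)C=CC(=O)[C@:4]12Cl`. The step drawn here, read from left to right, is a 1,3-dipolar cycloaddition of a nitrile oxide to an alkene.

In the nitrile oxide `N#C[C:9]#[N+:5][O-:7]`, the chain runs from the cyano group through C9 to N5 and O7. C9 bears the cyano group and is joined to N5 by a drawn triple bond; N5 carries the formal positive charge and O7 the formal negative one. The alkene partner `O=C1C=CC(=O)[C:4](Cl)=[CH:2]1` is a quinone: a ring of six carbon atoms with two carbonyl groups opposite each other. Its reacting double bond is C4-C2. C4 bears a chlorine atom and C2 a hydrogen atom, and each of these two atoms is bonded to one of the ring's carbonyl carbons. The other ring double bond carries no label and is drawn alike on both sides of the reaction.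

Two bonds form: C9-C4 joins the carbon of the nitrile oxide to the chlorine-bearing carbon, and O7-C2 joins its oxygen to the hydrogen-bearing carbon. C4-C2 drops to a single bond, and C9-N5 is drawn as a double bond in the product, where N5 and O7 carry no formal charge. New in `N#C[C:9]1=[N:5][O:7][C@@H:2]2C(=O)C=CC(=O)[C@:4]12Cl` is a ring of five atoms, C9, N5, O7, C2 and C4, fused to the six-membered ring through C4-C2. C4 now bears chlorine, C9, C2 and a carbonyl carbon; C2 bears hydrogen, O7, C4 and a carbonyl carbon; C9 bears the cyano group.

Both barriers are electronic energies in the gas phase, counted from the separated molecules, on geometries from B3LYP-D3(BJ)/def2-SVP. The barrier of this step: 20.6 kcal/mol at M06-2X/def2-TZVP; 16.2 kcal/mol at ωB97M-V/def2-TZVP; the move, -4.4 kcal/mol. The 1,453 steps of its class computed alike show -3.1 kcal/mol in the median for that change, eight of ten between -3.7 kcal/mol and -2.2 kcal/mol: this step lies under the lower end of that span. The barrier at M06-2X/def2-TZVP with the class's median added came within 0.9 kcal/mol of the barrier at ωB97M-V/def2-TZVP in eight of ten or more of these steps: allow for as much on a next step of the class. Tried on this step: 17.5 kcal/mol expected, 16.2 kcal/mol found at ωB97M-V/def2-TZVP: off by 1.3 kcal/mol, outside the allowance.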